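`Cl[C:6]#[N+:8][O-:1].[CH2:5]=[O:7]>>Cl[C:6]1=[N:8][O:1][CH2:5][O:7]1`

`C[C:6]#[N+:8][O-:1].[CH2:5]=[O:7]>>C[C:6]1=[N:8][O:1][CH2:5][O:7]1`

Read from left to right, both reactions drawn here are of one class: each is a 1,3-dipolar cycloaddition of a nitrile oxide to a carbonyl group.

The chloro member and the methyl member share the carbonyl partner, formaldehyde, whose C5 carries two hydrogens and a double bond to O7. They also share the reacting unit of the nitrile oxide: C6 triply bonded to N8, N8 with a formal positive charge, and O1 on N8 with a formal negative charge. In both, C6-O7 forms and O1-C5 forms. C6-N8 drops from a triple to a double bond, and O7-C5 drops to a single bond; no bond breaks outright. The one group that differs stands on C6: a chlorine atom in the chloro member, a methyl group in the methyl member. It sits directly on an atom that gains a bond, and its own bond to C6 is drawn alike on both sides. Each product is a neutral five-membered ring running C6, N8, O1, C5, O7, with the chlorine atom or the methyl group on C6.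

At 1.0 kcal/mol or less a gap counts as too close to call; either member's barrier starts from the separated molecules; every barrier below is an electronic energy at B3LYP-D3(BJ)/def2-SVP; both media are asked on one set of geometries, optimised in the gas phase. For the chloro member the barrier in the gas phase is 6.0 kcal/mol, for the methyl member it is 7.6 kcal/mol, a gap of 1.6 kcal/mol with the chloro member as the lower. In a conductor-like polarizable continuum model of acetonitrile, the chloro member has a barrier of 8.8 kcal/mol and the methyl member one of 10.4 kcal/mol: the chloro member has the lower one, by 1.6 kcal/mol. The barriers move by +2.8 kcal/mol for the chloro member and by +2.8 kcal/mol for the methyl member between the gas phase and the conductor-like model of acetonitrile; the gap, the methyl member's barrier less the chloro member's, stays at +1.6 kcal/mol: no move, to the tenth. Across 38 counted pairs of 39 reactions in this class, a single barrier moves by a median of 2.7 kcal/mol, the gap of a pair by a median of 0.3 kcal/mol, signs left aside; eight of ten gaps keep within 0.5 kcal/mol; counted over the 33 pairs whose gap is called in the gas phase: the same order in the conductor-like model of acetonitrile in 32, the other order in none, too close to call in 1; the count holds this pair too. When a further pair of the class is taken up, the estimate of the gap in the conductor-like model of acetonitrile is the gap in the gas phase, to within 0.5 kcal/mol in eight cases of ten; a single barrier is another matter: its median move, 2.7 kcal/mol, is at least twice the gap's, 0.3 kcal/mol; what is counted is how the change of medium carries through a pair, not the error of the continuum model. Here the gap moves by 0.0 kcal/mol and so lies within the 0.5 kcal/mol that eight of ten keep; the order of the two holds, with the chloro member the lower in the gas phase as in the conductor-like model of acetonitrile.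

How often such an estimate holds was counted on some computed cases of the class; for further cases it may hold less often.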